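`[H]/N=[CH:1]/[CH2:5][NH2:6].[H]/[N:3]=[CH:2]/NC`

Which bonds have to be made and broken among C1, C2, N3, C5, N6 and H6 in `[H]/N=[CH:1]/[CH2:5][NH2:6].[H]/[N:3]=[CH:2]/NC>>[NH:6]=[CH2:5].[H]/N=[CH:1]/[CH:2](NC)[NH2:3]`? The steps of its class are taken from two public data sets and computed anew: those in which the same pattern of bonds between the same elements forms, breaks and changes in order.

Here is your answer, read straight off the drawing: two bonds form, C1-C2 and N3-H6, and two break, C1-C5 and N6-H6. What are the two molecules that carry these atoms? The first is `[H]/N=[CH:1]/[CH2:5][NH2:6]`. You can see a chain of two carbons in it. C1 bears one hydrogen and a double bond to an unlabelled imine nitrogen, and that nitrogen has a hydrogen of its own. C5 is a methylene carbon, joined to C1 on one side and to N6 on the other. N6 is an amino nitrogen with two hydrogens, and H6 is the one of these that moves.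

The second molecule is `[H]/[N:3]=[CH:2]/NC`. Its single labelled carbon, C2, bears one hydrogen, a double bond to N3, and a single bond to the nitrogen of a methylamino group. N3 bears one hydrogen.

So what has to happen to the bonds between the heavy atoms? C5-N6 rises to a double bond, and C2-N3 drops to a single bond. H6 passes from N6 to N3, and C1 passes from C5 to C2. At the saddle point the reacting atoms form a ring of six: C1, C2, N3, H6, N6 and C5.

And what do you have at the end? One product is methanimine, `C=N`. The other is `[H]/N=[CH:1]/[CH:2](NC)[NH2:3]`, in which C2 now bears a hydrogen, the methylamino group, an amino group at N3, and the imine carbon C1.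

Counted from the separated molecules: electronic energies, gas phase, geometries from B3LYP-D3(BJ)/def2-SVP throughout. The barrier of this step: 65.2 kcal/mol at B3LYP/def2-SVP; 57.2 kcal/mol at B3LYP-D3(BJ)/def2-SVP; the move, -8.0 kcal/mol. Among the 88 steps of its class computed alike the median move is -7.2 kcal/mol; between -8.4 kcal/mol and -5.7 kcal/mol lie eight of ten: this step lies inside that span. What to allow for on a next step of this class computed alike: 1.5 kcal/mol around the barrier at B3LYP/def2-SVP with the class's median added, as in eight of ten or more of these steps. This step's own sum, 58.0 kcal/mol, misses its barrier at B3LYP-D3(BJ)/def2-SVP by 0.8 kcal/mol: within the allowance; with nothing added the two barriers lie 8.0 kcal/mol apart; this step is itself among the 88 steps counted.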